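Student: What happens along the path of `[N-:8]=[N+:6]=[O:3].CCC[C:5](C)=[CH2:4]>>CCC[C@:5]1(C)[N:8]=[N:6][O:3][CH2:4]1`?

Tutor: Begin with the bonds to be made: O3-C4 forms and N8-C5 forms. Nothing is drawn as breaking outright, but C4-C5 drops to a single bond and O3-N6 drops to a single bond. Now read the left side. In nitrous oxide N6 stands in the middle with a formal positive charge, N8 at one end carries a formal negative charge, and O3 sits at the other end. In the alkene C4 is the methylene end, and C5 carries the methyl group and the propyl chain. The two ends of nitrous oxide, O3 and N8, each pick up a carbon, and those two carbons are the two ends of the alkene double bond. So O3 goes onto the methylene end and N8 goes onto C5.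

The product as drawn has a ring of five atoms. Going round it you meet O3, N6, N8, C5 and C4, and each of the two new bonds is part of that ring. C5 ends up with four neighbours other than hydrogen: N8, C4, the methyl group and the propyl chain. The formal charges on N6 and N8 are gone on the right side. The step drawn here, read from left to right, is a 1,3-dipolar cycloaddition of nitrous oxide to an alkene.

Before we walk the path, two conventions. For the energies, unless something else is named, an energy here is an electronic energy at B3LYP-D3(BJ)/def2-SVP in the gas phase and a barrier is counted from the complex of the two partners. For the bonds, the charges are IAO charges and the bond orders are of Wiberg's kind, in the IAO basis.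

How far apart stand O3 and C4, and N8 and C5, partway up the climb? In the calculation, at 24% of the stretch of the path in which the bonds change, the electronic energy at B3LYP-D3(BJ)/def2-SVP in the gas phase is 24.0 kcal/mol above the complex of the two partners, with O3-C4 at 2.27 Å (bond order 0.16), N8-C5 at 2.24 Å (0.18).

Where does the transition state lie? 45% of the stretch of the path in which the bonds change lies before the transition state. Judged by how far the bond changes have come at the transition state, 41% on average (under 40% early, over 60% late), the transition state is central; the per cent of the stretch says where it lies on the way, which is another measure.

How high does it stand? The climb comes out as a 28.1 kcal/mol barrier above the complex of the two partners, in electronic energy at B3LYP-D3(BJ)/def2-SVP in the gas phase. Beside it stands a 32.3 kcal/mol barrier above the complex of the two partners, in electronic energy at ωB97M-V/def2-TZVP//B3LYP-D3(BJ)/def2-SVP in the gas phase. Along the path the bonds change in one stage.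

What do O3-C4 and N8-C5 look like on the other side of the transition state? Along the path the calculation finds that at 95% of the stretch of the path in which the bonds change, the electronic energy at B3LYP-D3(BJ)/def2-SVP in the gas phase is 3.0 kcal/mol above the complex of the two partners, with O3-C4 at 1.56 Å (bond order 0.86), N8-C5 at 1.60 Å (0.88). At 95% of that stretch the path is not yet at its end: the energy there lies 7.0 kcal/mol above the minimum at the product end of the path. The step has a reaction energy that comes to -4.0 kcal/mol between the minima at the two ends of the path, in electronic energy at B3LYP-D3(BJ)/def2-SVP in the gas phase.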